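Start with what the forecaster could see, and what it could not. It had the two drawn structures, the list of bonds that change, the level and the medium. It had no number from the calculation. You are in the same position for the next few minutes, so look at the structures with me.

The reactant is `[H]/[N:4]=[N:5]/[N:1](C)[CH:8]=O`. N1 carries a methyl group and the formyl carbon C8, and it is joined to N5, which in turn is double-bonded to N4. The product is `[H]/[N:4]=[N+:5](\[CH:8]=O)[N-:1]C`. What has happened? The formyl group has moved over by one atom. N1-C8 breaks and C8-N5 forms. In the drawing N5 now bears a formal positive charge and N1 a formal negative one, while the methyl group stays on N1 and the carbonyl oxygen stays on C8.

How did the forecaster get from there to its guesses? The forecaster pictured a transition state in which C8 would bridge N1 and N5. It reasoned that an acyl group should migrate more readily than an alkyl group, because the carbonyl could take up electrons in the bridged arrangement. It also thought that the shift would still be a hard one, since no acid or base would assist it in the gas phase. The forecaster judged that the charge-separated product should lie above the neutral reactant, and it concluded that the transition state should therefore look like the product. From this it expected a forming bond that would already be fairly short and a breaking bond that would be considerably stretched. The barrier, it thought, should be high.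

Now to the calculation, beginning with geometry. Where does C8 sit at the saddle point? On the side of the new bond, the optimised structure has a C8-N5 distance of 1.65 Å at the transition state, to be set beside a C8-N5 distance of 1.49 Å at the product end of the path. The blind forecast of 1.70 Å for C8-N5 at the transition state was 0.05 Å too long, which counts as a hit. Turn to the old bond. It starts from an N1-C8 distance of 1.39 Å at the reactant end of the path, and the saddle point shows an N1-C8 distance of 1.79 Å at the transition state. For this second distance, the forecast of 1.95 Å for N1-C8 was 0.16 Å too long.

Lengths tell you where the atoms are; how far has the bonding itself come? A word on terms: by bond order is meant the Wiberg bond order in the IAO basis, by charge the IAO charge, at B3LYP-D3(BJ)/def2-SVP. The computed saddle point has C8-N5 with a bond order of 0.57 at the transition state and N1-C8 with a bond order of 0.45. Counted as progress, C8-N5 has made 65% of its change in bond order, and N1-C8 has made 61% of its change in bond order. Do the two events run apart from each other? In the calculation, along the path C8-N5 and N1-C8 change together, and the path runs in one stage. The average is the number to keep in mind: the two forming and breaking bonds have made 63% of their change in bond order on average at the transition state. On the position of the saddle point, the blind forecast that the transition state would be late holds: the saddle point is late.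

You may also ask what the charges do on the two nitrogen atoms. N5 goes from N5 with a charge of -0.04 e at the reactant end of the path to N5 with a charge of 0.13 e at the transition state. Its neighbour goes from N1 with a charge of -0.04 e at the reactant end of the path to N1 with a charge of -0.20 e at the transition state.

That leaves the energies, and you need the convention before any of them: the level is M06-2X/def2-TZVP//B3LYP-D3(BJ)/def2-SVP in the gas phase and the energies are given in electronic energy, unless something else is named; a barrier is counted from the minimum at the reactant end of the path. What does the product end cost? The calculation finds a reaction energy in electronic energy between the minima at the two ends of the path at M06-2X/def2-TZVP//B3LYP-D3(BJ)/def2-SVP in the gas phase that comes to 30.8 kcal/mol. And how high is the climb to the bridged structure? Two other functionals come in as a check. One yields a 55.6 kcal/mol barrier in electronic energy above the minimum at the reactant end of the path at B3LYP-D3(BJ)/def2-SVP in the gas phase. Another yields a 57.2 kcal/mol barrier in electronic energy above the minimum at the reactant end of the path at ωB97M-V/def2-TZVP//B3LYP-D3(BJ)/def2-SVP in the gas phase. The third functional puts the climb at a 57.1 kcal/mol barrier in electronic energy above the minimum at the reactant end of the path at M06-2X/def2-TZVP//B3LYP-D3(BJ)/def2-SVP in the gas phase. The blind forecast of 38.0 kcal/mol for the barrier in electronic energy above the minimum at the reactant end of the path at M06-2X/def2-TZVP//B3LYP-D3(BJ)/def2-SVP in the gas phase was 19.1 kcal/mol too low.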